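Let us put both molecules on the board: `CC(=O)OC[n:8]1[n:3][n:7][c:9](-c2ccccc2)[n:6]1` and `CC[n:8]1[n:3][n:7][c:9](-c2ccccc2)[n:6]1`. Each is a five-membered ring of four nitrogens and one carbon, with a phenyl group on C9. The ring atom N8 carries the group that varies: acetoxymethyl in one member, ethyl in the other. Everything else we can see on the board is common to both. Now we look at what the reaction does to that ring: `CC(=O)OC[n:8]1[n:3][n:7][c:9](-c2ccccc2)[n:6]1>>CC(=O)OC[N-:8][N+:6]#[C:9]c1ccccc1.[N:3]#[N:7]`. C9-N7 breaks and N8-N3 breaks, and N3 and N7 leave as dinitrogen. What stays behind is a chain in which N8 is joined to N6 and N6 to C9, with a formal negative charge drawn on N8 and a formal positive charge on N6. So the change sits directly on an atom that loses a ring bond.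

What would that group do? The forecaster reasoned that the whole difference would come from how the group treats the charge and lone-pair density arriving on N8 along the path. It reasoned that an ethyl group would push density toward N8 and slightly destabilize the negative charge there. The forecaster expected the opposite from the acetoxymethyl group: the oxygen one atom away should pull inductively, and the antibonding orbital of the carbon-oxygen bond should accept density from the growing lone pair. The forecaster concluded that the acetoxymethyl member would have the lower barrier. The forecaster reasoned that a saturated carbon would relay the effect and that the charge would develop only in part at the transition state, and it expected the gap to reflect that.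

Unless something else is named, an energy here is an electronic energy at ωB97M-V/def2-TZVP on geometries from B3LYP-D3(BJ)/def2-SVP in the gas phase, and a barrier is counted from the minimum at the reactant end of the path. On the direction of the shift, the blind forecast that the acetoxymethyl member would have the lower barrier holds: the barrier in electronic energy above the minimum at the reactant end of the path at ωB97M-V/def2-TZVP//B3LYP-D3(BJ)/def2-SVP in the gas phase for the ethyl member, 52.0 kcal/mol, is higher than that for the acetoxymethyl member, 46.3 kcal/mol. The blind forecast of 1.5 kcal/mol for the gap by which the acetoxymethyl member would lie below the other, both barriers taken in electronic energy above the minimum at the reactant end of the path at ωB97M-V/def2-TZVP//B3LYP-D3(BJ)/def2-SVP in the gas phase, came out 4.2 kcal/mol too small. Written from one member to the other, the barrier in electronic energy above the minimum at the reactant end of the path at ωB97M-V/def2-TZVP//B3LYP-D3(BJ)/def2-SVP in the gas phase of the ethyl member lies 5.7 kcal/mol above that of the acetoxymethyl member.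

Now we turn to the two saddle points. The group sits on N8. The bond to ask about next is N8-N3, and then C9-N7. Bond orders are Wiberg bond orders in the IAO basis, at B3LYP-D3(BJ)/def2-SVP. Set side by side, the two members are about the same in the C9-N7 distance, the N8-N3 distance, the mean share of their change in bond order that the two breaking bonds have made and the synchronicity, all at the transition state. Along the path, the transition state is late in both members.

There remains the end of the step: the reaction energy in electronic energy between the minima at the two ends of the path at ωB97M-V/def2-TZVP//B3LYP-D3(BJ)/def2-SVP in the gas phase for the ethyl member, 27.2 kcal/mol, is higher than that for the acetoxymethyl member, 19.7 kcal/mol.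

Finally, we write down the barriers at the level of the geometries. The acetoxymethyl member has a barrier of 39.4 kcal/mol in electronic energy above the minimum at the reactant end of the path at B3LYP-D3(BJ)/def2-SVP in the gas phase for the acetoxymethyl member. The ethyl member has a barrier of 44.2 kcal/mol in electronic energy above the minimum at the reactant end of the path at B3LYP-D3(BJ)/def2-SVP in the gas phase for the ethyl member.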